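We begin with the ring of six reacting atoms at the saddle point, the ring in which the bonds change, and we write the step on the board as drawn: `c1csc(/[CH:2]=[CH:9]/[CH:7]=[CH2:6])c1.C[C:5]#[C:3]C#N>>C[C:5]1=[C:3](C#N)[CH2:6][CH:7]=[CH:9][C@@H:2]1c1cccs1`. Let us walk around that ring. C2, C9, C7 and C6 are the four-carbon chain of the left-hand molecule, with the sulfur-bearing five-membered ring on C2 and a methylene end at C6. C3 and C5 are the triple-bonded carbons of the second molecule; C3 carries the cyano group and C5 carries a methyl group. The step drawn here, read from left to right, is a Diels-Alder reaction with an alkyne as the dienophile.

Reading the two sides of the arrow, we see C6-C3 form as a new bond and C2-C5 form as a new bond. C7-C9 rises to a double bond, and C6-C7 and C9-C2 each drop to a single bond. C3-C5 is a triple bond on the left and a double bond on the right.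

The saddle point and the minima on both sides are optimised at B3LYP-D3(BJ)/def2-SVP, and every other level here is a single point on those structures. We have some questions for the board. How high is the barrier at the level of the geometry? What happens to that barrier when we go to B3LYP-D3(BJ)/def2-TZVP? What happens when we go to ωB97X-D/def2-TZVP? And how far apart do the reaction energies lie?

The setting, unless another is named: electronic energy, B3LYP-D3(BJ)/def2-SVP, the gas phase, with a barrier measured from the separated molecules.

We take the shifts before the barriers, first the other basis set and then the other functional. For the basis set, in electronic energy in the gas phase, the change from B3LYP-D3(BJ)/def2-SVP to B3LYP-D3(BJ)/def2-TZVP//B3LYP-D3(BJ)/def2-SVP raises the barrier, counted from the separated molecules, by 2.7 kcal/mol. Next we turn to the other functional: in electronic energy in the gas phase, the change from B3LYP-D3(BJ)/def2-SVP to ωB97X-D/def2-TZVP//B3LYP-D3(BJ)/def2-SVP raises the barrier, counted from the separated molecules, by 6.6 kcal/mol.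

With the shifts on the board, we write down the barriers themselves in the same order of levels. In the calculation, one set of structures, the saddle point and the minima on both sides as optimised at B3LYP-D3(BJ)/def2-SVP, gives a barrier in electronic energy above the separated molecules in the gas phase of 16.6 kcal/mol at B3LYP-D3(BJ)/def2-SVP, 19.3 kcal/mol at B3LYP-D3(BJ)/def2-TZVP and 23.2 kcal/mol at ωB97X-D/def2-TZVP.

Now the reaction energies, again in the same order. The step has a -56.1 kcal/mol reaction energy in electronic energy between the separate, relaxed molecules of the two sides at B3LYP-D3(BJ)/def2-SVP in the gas phase. Beside it we write a -49.8 kcal/mol reaction energy in electronic energy between the separate, relaxed molecules of the two sides at B3LYP-D3(BJ)/def2-TZVP//B3LYP-D3(BJ)/def2-SVP in the gas phase. The final entry on our board is a -58.4 kcal/mol reaction energy in electronic energy between the separate, relaxed molecules of the two sides at ωB97X-D/def2-TZVP//B3LYP-D3(BJ)/def2-SVP in the gas phase.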